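`C[C:3](=[O:7])[C@@H:6](C(F)(F)F)[SiH:9](C)C>>C/[C:3]([O:7][SiH:9](C)C)=[CH:6]/C(F)(F)F`

`C[C:3](=[O:7])[C@H:6](c1ccoc1)[SiH:9](C)C>>C/[C:3]([O:7][SiH:9](C)C)=[CH:6]/c1ccoc1`

The pair shown is made of two reactions of a single class: from left to right as drawn, a 1,3-shift of a silyl group from carbon to oxygen each time.

The trifluoromethyl member and the 3-furyl member share one frame. On the left-hand side of each stands a ketone: C3 carries a methyl group and a double bond to O7, and its neighbour C6 carries one hydrogen and a dimethylsilyl group, bound through Si9. On the right-hand side of each stands a single molecule with the same atoms. In both members the right-hand side has the new bond Si9-O7, and the bond Si9-C6 is gone. C3-O7 drops to a single bond, and C6-C3 rises to a double bond. The one group that is changed is the remaining substituent on C6. The trifluoromethyl member has a carbon bearing three fluorines there; the 3-furyl member has a five-membered ring with one oxygen, bound through a ring carbon that is not next to that ring oxygen. On the left-hand side this group sits directly on C6, an atom whose bonds change, beside C3 and Si9. On the right-hand side it sits on C6 again, now a member of the new double bond, and C3 stands between it and O7.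

Neither kind of energy has structures of its own: structures and harmonic frequencies are those of B3LYP-D3(BJ)/def2-SVP; either member's reaction energy is a difference between the reactant and the product, each at its lowest located minimum: right-hand side less left-hand side; the four reaction energies are computed at B3LYP-D3(BJ)/def2-SVP for the gas phase; lower means more negative or less positive, and a lower member is named only where the two differ by more than 1.0 kcal/mol; in the zero-point-corrected energy each molecule's electronic energy is raised by the zero-point energy of its harmonic vibrations.

In electronic energy the trifluoromethyl member shows a reaction energy of -7.8 kcal/mol, the 3-furyl member one of -11.3 kcal/mol; the two differ by 3.5 kcal/mol, with the 3-furyl member the lower.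

The trifluoromethyl member has a reaction energy of -7.9 kcal/mol in the zero-point-corrected energy, the 3-furyl member one of -11.1 kcal/mol, so that the 3-furyl member lies 3.2 kcal/mol lower.

Subtracting the trifluoromethyl member's reaction energy from the 3-furyl member's gives the energy of a formal exchange: the 3-furyl member's reaction forwards, the trifluoromethyl member's backwards.

The shifts from electronic energy to the zero-point-corrected energy are -0.1 kcal/mol (the trifluoromethyl member) and +0.2 kcal/mol (the 3-furyl member); with its sign, the difference is -3.5 kcal/mol before and -3.2 kcal/mol after the change, 0.3 kcal/mol apart.

In this class, where 196 pairs of 185 reactions are counted, the median sizes are 0.2 kcal/mol for the shift of a reaction energy and 0.2 kcal/mol for the change of a difference; in eight pairs out of ten the change stays at 0.4 kcal/mol or less; a lower member can be named in electronic energy in 145 pairs: in the zero-point-corrected energy the same member is lower in 143, the other in none, and the call is too close in 2; that count includes this pair.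

On a further pair from this class, the difference in the zero-point-corrected energy can be put equal to the one in electronic energy, a rule that is off by 0.4 kcal/mol or less eight times out of ten; the lower member stays the lower in 143 of 145 pairs that can be ranked; for a single reaction energy the median shift, 0.2 kcal/mol, is not above the 0.2 kcal/mol by which a difference changes; whether the harmonic treatment is right in itself, these counts do not say.

Held against that rule, this pair's difference changes by 0.3 kcal/mol, within the rule's 0.4 kcal/mol; the ranking is the same both times: the 3-furyl member lies lower in electronic energy and in the zero-point-corrected energy.

How often such an estimate holds was counted on some computed cases of the class; for further cases it may hold less often.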